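We begin with the ring of six reacting atoms at the exo saddle point of this step: `O=C[C:7]([CH:4]=[CH2:6])=[CH2:5].c1cc(C[CH:2]=[O:1])ccn1>>O=C[C:7]1=[CH:4][CH2:6][O:1][C@@H:2](Cc2ccncc2)[CH2:5]1`. Going round that ring we meet C5, C7, C4, C6, O1 and C2.

The diene is `[CH2:6]=[CH:4][C:7](=[CH2:5])C=O`, with its methylene ends at C5 and C6. The other partner is `[O:1]=[CH:2]Cc1ccncc1`, and its aldehyde group brings in C2 and O1. Two bonds form, C5-C2 and C6-O1. As drawn, C2-O1, C5-C7 and C4-C6 each drop to a single bond, and C7-C4 rises to a double bond. That leaves the product `O=CC1=CCO[C@@H](Cc2ccncc2)C1`. As drawn, from left to right, this step is a hetero-Diels-Alder reaction of a diene with a heterodienophile.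

The saddle point and the minima on both sides were optimised at B3LYP-D3(BJ)/def2-SVP, and every other level is a single point on those geometries. So we have one set of structures and several levels of theory on the board. How far does the barrier shift from level to level? Which way does each shift run? And how high is the barrier at each level? Energies are given in electronic energy at B3LYP-D3(BJ)/def2-SVP in the gas phase and a barrier is counted from the separated molecules, unless something else is named.

We take the dispersion term on its own to begin with. At B3LYP-D3(BJ)/def2-SVP, in electronic energy, the D3(BJ) dispersion term lowers the barrier, counted from the separated molecules, by 9.2 kcal/mol.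

Two functionals remain, each with two basis sets. We start with the first of them. In electronic energy in the gas phase, the change from B3LYP-D3(BJ)/def2-SVP to M06-2X/6-31G(d)//B3LYP-D3(BJ)/def2-SVP raises the barrier, counted from the separated molecules, by 2.3 kcal/mol. With its second basis set, in electronic energy in the gas phase, the change from B3LYP-D3(BJ)/def2-SVP to M06-2X/def2-TZVP//B3LYP-D3(BJ)/def2-SVP raises the barrier, counted from the separated molecules, by 5.9 kcal/mol. Now we turn to the other functional, where in electronic energy in the gas phase, the change from B3LYP-D3(BJ)/def2-SVP to ωB97X-D/def2-SVP//B3LYP-D3(BJ)/def2-SVP raises the barrier, counted from the separated molecules, by 3.6 kcal/mol. With its second basis set, in electronic energy in the gas phase, the change from B3LYP-D3(BJ)/def2-SVP to ωB97X-D/def2-TZVP//B3LYP-D3(BJ)/def2-SVP raises the barrier, counted from the separated molecules, by 6.6 kcal/mol.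

With those shifts on the board, we can write the barriers themselves. Level after level on the same structures (the saddle point and the minima on both sides, from B3LYP-D3(BJ)/def2-SVP), the barrier in electronic energy above the separated molecules in the gas phase reads 17.1 kcal/mol at B3LYP-D3(BJ)/def2-SVP, 26.3 kcal/mol at B3LYP/def2-SVP, 19.4 kcal/mol at M06-2X/6-31G(d), 23.0 kcal/mol at M06-2X/def2-TZVP, 20.7 kcal/mol at ωB97X-D/def2-SVP and 23.7 kcal/mol at ωB97X-D/def2-TZVP.

Now the reaction energies, taken in the same order of levels. The calculation assigns the step a reaction energy that comes to -32.9 kcal/mol between the separate, relaxed molecules of the two sides, in electronic energy at B3LYP-D3(BJ)/def2-SVP in the gas phase. Next comes a reaction energy that comes to -26.1 kcal/mol between the separate, relaxed molecules of the two sides, in electronic energy at B3LYP/def2-SVP//B3LYP-D3(BJ)/def2-SVP in the gas phase. After that we write a reaction energy that comes to -38.6 kcal/mol between the separate, relaxed molecules of the two sides, in electronic energy at M06-2X/6-31G(d)//B3LYP-D3(BJ)/def2-SVP in the gas phase, and then a reaction energy that comes to -33.6 kcal/mol between the separate, relaxed molecules of the two sides, in electronic energy at M06-2X/def2-TZVP//B3LYP-D3(BJ)/def2-SVP in the gas phase. The last two entries on the board are a reaction energy that comes to -38.4 kcal/mol between the separate, relaxed molecules of the two sides, in electronic energy at ωB97X-D/def2-SVP//B3LYP-D3(BJ)/def2-SVP in the gas phase and a reaction energy that comes to -32.7 kcal/mol between the separate, relaxed molecules of the two sides, in electronic energy at ωB97X-D/def2-TZVP//B3LYP-D3(BJ)/def2-SVP in the gas phase.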